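`FC(F)(F)c1ccc([N:1]=[N+:5]=[N-:6])cc1.CO[CH:3]=[CH2:7]`

Notes to self: the ring of reacting atoms at the saddle point has five atoms, N1, N5, N6, C7 and C3, in the reaction `FC(F)(F)c1ccc([N:1]=[N+:5]=[N-:6])cc1.CO[CH:3]=[CH2:7]>>CO[C@@H:3]1[N:1](c2ccc(C(F)(F)F)cc2)[N:5]=[N:6][CH2:7]1`. The step drawn here, read from left to right, is a 1,3-dipolar cycloaddition of an azide to an alkene.

Start with the aryl azide, `[N-:6]=[N+:5]=[N:1]c1ccc(C(F)(F)F)cc1`. Its chain of three nitrogens runs N1, N5, N6. N1 is bonded to a carbon of the benzene ring and has a double bond to N5. N5 carries the formal plus charge and also has a double bond to N6. N6 is the end of the chain and carries the formal minus charge. The benzene ring has a trifluoromethyl group on the carbon para to N1, and this group is drawn the same on both sides of the arrow.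

The other molecule is methyl vinyl ether, `[CH2:7]=[CH:3]OC`. Its double bond is C3-C7. C3 bears the methoxy oxygen and one hydrogen. C7 is the methylene end, with two hydrogens.

Now the pairing, which is the thing to remember here. N1, the azide end with the aryl group, pairs with C3, the carbon with the methoxy group. N6, the bare end of the azide, pairs with the methylene carbon C7. Two bonds form: N1-C3 and N6-C7. N1-N5 drops to a single bond. C3-C7 drops to a single bond. N6-N5 is drawn as a double bond on both sides of the arrow. All the atoms of both molecules end up in one product, and the hydrogens stay on their carbons.

The product `CO[C@H:3]1[CH2:7][N:6]=[N:5][N:1]1c1ccc(C(F)(F)F)cc1` has a new ring of three nitrogens and two carbons, with the aryl group on N1, the methoxy group on C3, and the formal charges of the azide gone.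

Both barriers count from the separated molecules, at B3LYP-D3(BJ)/def2-SVP, with geometries and harmonic frequencies of that level, as ideal gases at 298.15 K and 1 atm each; in this class two molecules meet at the saddle point. The Gibbs free energy of activation is the electronic barrier plus the changes in zero-point energy and thermal enthalpy, plus the entropy term, which is minus the temperature times the change in entropy. In electronic energy 11.8 kcal/mol, in free energy 24.5 kcal/mol: this reaction's correction comes to +12.7 kcal/mol. Two molecules become one unit at the saddle point, so free motion turns into vibration: the entropy term alone comes to +12.2 kcal/mol. Over 470 counted reactions of the class: a median of +13.9 kcal/mol, +12.9 kcal/mol to +15.1 kcal/mol for four in five; here it lies under that range. Adding 13.9 kcal/mol to the electronic barrier of each of these reactions gave the one in free energy to within 1.2 kcal/mol in at least four cases in five: the margin to keep. Here: 25.7 kcal/mol by the sum, 24.5 kcal/mol by the calculation: 1.2 kcal/mol apart, inside the margin; the margin is the longer of that range's two sides from the median, so a reaction beyond the end nearer the median can still lie inside it. With the geometries unchanged, a better level, ωB97M-V/def2-TZVP, gives this step an electronic barrier of 18.8 kcal/mol.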